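Which bonds have to be made and broken to get from the left side to the right side of `O=c1o[cH:1][cH:9][cH:3][cH:7]1.CCS[CH:4]=[CH2:6]>>CCS[C@@H:4]1[C@H:7]2C(=O)O[C@H:1]([CH:9]=[CH:3]2)[CH2:6]1`?

Two bonds have to be made, C7-C4 and C1-C6, and each joins one molecule to the other. As drawn, from left to right, this step is a Diels-Alder reaction of a 2-pyrone with an alkene.

Let us take the left side slowly. The pyrone `O=c1[cH:7][cH:3][cH:9][cH:1]o1` is a six-membered ring that holds a ring oxygen, with a carbonyl group on the ring carbon next to that oxygen. Its drawn double bonds are C9-C1 and C7-C3, and a single bond C3-C9 links them. Beside it stands the alkene `[CH2:6]=[CH:4]SCC`, whose double bond is C4-C6. At the reacting atoms, C1 carries the ring oxygen, C7 carries the carbonyl carbon, C4 carries the sulfur of an ethylsulfanyl group, and C6 is a methylene end.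

The right side is one molecule, `CCS[C@H:4]1[CH2:6][C@H:1]2[CH:9]=[CH:3][C@@H:7]1C(=O)O2`. C7-C4 and C1-C6 close a new six-membered carbon ring through C7, C4, C6, C1, C9 and C3, and the ester group spans that ring as a bridge from C7 to C1. C1, C4 and C7 are drawn with a defined configuration. What has to break is double bonds: C9-C1 drops to a single bond, C7-C3 drops to a single bond, and C4-C6 drops to a single bond. C3-C9 rises to a double bond.

The two reaction energies told here are taken between the separate, relaxed molecules of the two sides, as the product side's energy less the reactant side's; the geometries, the harmonic frequencies and the energies all come from one level, B3LYP-D3(BJ)/def2-SVP in the gas phase; throughout this class two molecules become one; 298.15 K, every species an ideal gas at 1 atm. The correction of this step is +18.6 kcal/mol: its reaction energy is -25.5 kcal/mol in electronic energy and -6.9 kcal/mol in free energy. Two molecules end as one, so free motion has turned into vibration: the entropy term alone comes to +15.0 kcal/mol; zero-point energy and thermal enthalpy make up the other +3.6 kcal/mol of the correction. For the 22,021 computed steps of whatever class in which two molecules become one, the largest with 28 non-hydrogen atoms, the middle one of the corrections is +18.1 kcal/mol; four in five stay between +16.1 kcal/mol and +19.7 kcal/mol; without a class to go by, the estimate is the electronic reaction energy plus 18.1 kcal/mol, give or take 2.0 kcal/mol. That count is mostly of cycloadditions, though, and a whole class of any kind can lie outside its margin, often at about 15 kcal/mol. Counting this class alone, 317 steps give a median correction of +18.8 kcal/mol, four in five between +18.1 kcal/mol and +19.5 kcal/mol; this step lies inside that range. With the class known, add 18.8 kcal/mol to a further step's electronic reaction energy to get the one in free energy, with a margin of 0.7 kcal/mol, as far as that range reaches from the median; what the margin covers is the correction's spread, not the error of a reaction energy. On this step, by the count of molecules alone, -25.5 kcal/mol plus 18.1 kcal/mol gives -7.4 kcal/mol, 0.5 kcal/mol from the computed -6.9 kcal/mol: inside the count's margin of 2.0 kcal/mol. Worked with the class's median, -25.5 kcal/mol plus 18.8 kcal/mol comes to -6.7 kcal/mol, 0.2 kcal/mol from the computed -6.9 kcal/mol, inside the class's margin of 0.7 kcal/mol; on this step the class's rule is the closer of the two.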